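`C[N+:1](=[CH2:8])[CH-:6]/[CH:3]=[C:9](/c1c(F)c(F)c(F)c(F)c1F)[CH3:10]`

The bond H10-C8 has to form and the bond H10-C10 has to break in `C[N+:1](=[CH2:8])[CH-:6]/[CH:3]=[C:9](/c1c(F)c(F)c(F)c(F)c1F)[CH3:10]>>C[N:1]([CH3:8])/[CH:6]=[CH:3]\[C:9](c1c(F)c(F)c(F)c(F)c1F)=[CH2:10]`. As drawn, from left to right, this step is a [1,6] shift of hydrogen from a methyl group, cis to the dipole on the far carbon of the vinyl group, to the methylene end of a vinyl azomethine ylide, giving an N-methyl-1-aminodiene. In the reactant, C10 is the methyl carbon on C9, which also bears the pentafluorophenyl ring, and C8 is the methylene carbon doubly bonded to the positively charged N1. C6, the neighbour of N1, carries the formal negative charge. The drawn skeleton changes as well: C10-C9 rises to a double bond, C3-C6 rises to a double bond, C9-C3 drops to a single bond and N1-C8 drops to a single bond. The formal charges are gone in the product, a neutral diene bearing the new dimethylamino group.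

How high is the saddle point between these two structures? Which number stands for it once vibrational terms enter, and from which minimum is it counted? Energies are given in electronic energy at ωB97M-V/def2-TZVP//B3LYP-D3(BJ)/def2-SVP in the gas phase and a barrier is counted from the reactant at its lowest located minimum, unless something else is named. The step faces a 7.7 kcal/mol barrier in electronic energy above the reactant at its lowest located minimum at ωB97M-V/def2-TZVP//B3LYP-D3(BJ)/def2-SVP in the gas phase.

Zero-point energy is the vibrational energy that a molecule retains even in its ground state. With that term included, the calculation has a 5.6 kcal/mol barrier in electronic energy with zero-point energy above the reactant at its lowest located minimum at ωB97M-V/def2-TZVP//B3LYP-D3(BJ)/def2-SVP in the gas phase. At B3LYP-D3(BJ)/def2-SVP in the gas phase, electronic energy with zero-point energy in place of electronic energy lowers the barrier, counted from the reactant at its lowest located minimum, by 2.1 kcal/mol. Enthalpy comes next, with a 4.8 kcal/mol barrier in enthalpy above the reactant at its lowest located minimum at ωB97M-V/def2-TZVP//B3LYP-D3(BJ)/def2-SVP in the gas phase. At B3LYP-D3(BJ)/def2-SVP in the gas phase, enthalpy in place of electronic energy lowers the barrier, counted from the reactant at its lowest located minimum, by 2.9 kcal/mol. Free energy in its harmonic form brings a 6.5 kcal/mol barrier in free energy (harmonic, 1 atm) above the reactant at its lowest located minimum at ωB97M-V/def2-TZVP//B3LYP-D3(BJ)/def2-SVP in the gas phase. With the low modes treated after Grimme, the saddle point comes out at a 6.3 kcal/mol barrier in free energy (low modes after Grimme, 1 atm) above the reactant at its lowest located minimum at ωB97M-V/def2-TZVP//B3LYP-D3(BJ)/def2-SVP in the gas phase. The standard state is the last term in this series. For the harmonic treatment, the change of standard state gives a 6.5 kcal/mol barrier in free energy (harmonic, 1 M) above the reactant at its lowest located minimum at ωB97M-V/def2-TZVP//B3LYP-D3(BJ)/def2-SVP in the gas phase. For the treatment after Grimme, it gives a 6.3 kcal/mol barrier in free energy (low modes after Grimme, 1 M) above the reactant at its lowest located minimum at ωB97M-V/def2-TZVP//B3LYP-D3(BJ)/def2-SVP in the gas phase.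

The barriers above share one starting point, named at the outset. The minimum at the reactant end of the path is a starting point of its own. The saddle point stands at a 5.7 kcal/mol barrier in electronic energy above the minimum at the reactant end of the path at ωB97M-V/def2-TZVP//B3LYP-D3(BJ)/def2-SVP in the gas phase.

Where does the step lead? The path shows a -24.3 kcal/mol reaction energy in electronic energy between the minima at the two ends of the path at ωB97M-V/def2-TZVP//B3LYP-D3(BJ)/def2-SVP in the gas phase. The path also shows a -19.6 kcal/mol reaction energy in electronic energy between the minima at the two ends of the path at B3LYP-D3(BJ)/def2-SVP in the gas phase.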